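Notes to self on this one. Start with the drawing: `CC[Si:8](C)(C)[N:3](C)[C:1](C)=[O:6]>>CC[Si:8](C)(C)[O:6]/[C:1](C)=[N:3]/C`. On the left, Si8 carries an ethyl group and two methyl groups and is bonded to N3. N3 also bears a methyl group and is bonded to C1. C1 bears a methyl group and a double bond to O6. On the right, Si8 sits on O6 and N3 keeps its methyl group. Si8-N3 breaks and Si8-O6 forms in the same step. C1-O6 drops to a single bond and N3-C1 rises to a double bond. As drawn, from left to right, this step is a 1,3-shift of a silyl group from nitrogen to oxygen.

What would one expect from these structures alone? The forecaster pictured a five-coordinate silicon bound to both N3 and O6. It reasoned that silicon would tolerate such a geometry. The forecaster reasoned that the bonds to silicon would be only partly broken and formed at the saddle point, and that the climb would stay in the range of uncatalysed silyl migrations. The forecaster reasoned that the silicon-oxygen bond would be stronger than the silicon-nitrogen bond. It thought the product would keep conjugation between an oxygen lone pair and the carbon-nitrogen double bond. It argued that the reactant's amide unit would give up a strong stabilisation. The forecaster concluded that these effects would largely cancel, and that the silicon-oxygen bond would tip the step toward the product.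

Now the climb itself. Unless the sentence names something else, read every energy as electronic energy at ωB97M-V/def2-TZVP on geometries from B3LYP-D3(BJ)/def2-SVP in the gas phase and every barrier as measured from the reactant at its lowest located minimum. The saddle point stands at a barrier of 16.2 kcal/mol in electronic energy above the reactant at its lowest located minimum at ωB97M-V/def2-TZVP//B3LYP-D3(BJ)/def2-SVP in the gas phase. The blind forecast of 28.0 kcal/mol for the barrier in electronic energy above the reactant at its lowest located minimum at ωB97M-V/def2-TZVP//B3LYP-D3(BJ)/def2-SVP in the gas phase was 11.8 kcal/mol too high.

From where is that counted? The minimum at the reactant end of the path is a starting point of its own, and from there the calculation has a barrier of 15.4 kcal/mol in electronic energy above the minimum at the reactant end of the path at ωB97M-V/def2-TZVP//B3LYP-D3(BJ)/def2-SVP in the gas phase.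

Next, the level of theory. One set of structures, the saddle point and the minima on both sides as optimised at B3LYP-D3(BJ)/def2-SVP, gives a barrier in electronic energy above the reactant at its lowest located minimum in the gas phase of 18.2 kcal/mol at B3LYP-D3(BJ)/def2-SVP, 16.8 kcal/mol at PBE0-D3(BJ)/def2-SVP, 17.6 kcal/mol at ωB97X-D/def2-TZVP and 16.2 kcal/mol at ωB97M-V/def2-TZVP. Now each of two levels against the one that made the geometry. First, with B3LYP-D3(BJ)/def2-SVP as the reference, PBE0-D3(BJ)/def2-SVP//B3LYP-D3(BJ)/def2-SVP gives a barrier, counted from the reactant at its lowest located minimum, that is 1.4 kcal/mol lower, in electronic energy in the gas phase. Second, with B3LYP-D3(BJ)/def2-SVP as the reference, ωB97X-D/def2-TZVP//B3LYP-D3(BJ)/def2-SVP moves the barrier, counted from the reactant at its lowest located minimum, by no more than 0.6 kcal/mol, in electronic energy in the gas phase: the two values count as about the same.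

Last comes the medium, with two continuum models for each of two solvents. Take the polar-sounding pair of entries in my notes first: at B3LYP-D3(BJ)/def2-SVP, in electronic energy, a conductor-like polarizable continuum model of acetonitrile in place of the gas phase moves the barrier, counted from the reactant at its lowest located minimum, by 1.0 kcal/mol: the two values count as about the same. Its partner model comes next: at B3LYP-D3(BJ)/def2-SVP, in electronic energy, the SMD (solvation model based on density) continuum model of acetonitrile in place of the gas phase moves the barrier, counted from the reactant at its lowest located minimum, by 0.3 kcal/mol: the two values count as about the same. The second solvent gets the same treatment: at B3LYP-D3(BJ)/def2-SVP, in electronic energy, a conductor-like polarizable continuum model of toluene in place of the gas phase moves the barrier, counted from the reactant at its lowest located minimum, by 0.5 kcal/mol: the two values count as about the same. Its other model completes the set: at B3LYP-D3(BJ)/def2-SVP, in electronic energy, the SMD (solvation model based on density) continuum model of toluene in place of the gas phase moves the barrier, counted from the reactant at its lowest located minimum, by 0.1 kcal/mol: the two values count as about the same.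

Where does the step lead? The step has a reaction energy that comes to 4.1 kcal/mol in electronic energy between the minima at the two ends of the path at B3LYP-D3(BJ)/def2-SVP in the gas phase. It also has a reaction energy that comes to 2.6 kcal/mol in electronic energy between the minima at the two ends of the path at ωB97M-V/def2-TZVP//B3LYP-D3(BJ)/def2-SVP in the gas phase. The two isomers show a reaction energy that comes to 2.7 kcal/mol in electronic energy between the reactant and the product, each at its lowest located minimum at ωB97M-V/def2-TZVP//B3LYP-D3(BJ)/def2-SVP in the gas phase. The blind forecast of -3.0 kcal/mol for the reaction energy in electronic energy between the reactant and the product, each at its lowest located minimum at ωB97M-V/def2-TZVP//B3LYP-D3(BJ)/def2-SVP in the gas phase was 5.7 kcal/mol too low.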